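Take `C[C@@H:3]([O:2]O)[C@H:6](O)[C:9](N)=O>>C/[CH:3]=[CH:6]\O.N[C:9](=O)[O:2]O`. On the left, C3 carries a methyl group and a hydroperoxy group, bound through O2. Its neighbour C6 carries a hydroxyl group and the amide carbon C9, which bears an amino group and a carbonyl oxygen.

Which bonds must change? C9-O2 forms, C6-C9 and C3-O2 break, and C6-C3 rises to a double bond. On the right, the methyl group on C3 and the hydroxyl group on C6 stand at the two ends of that double bond. The hydroperoxy group, still bound through O2, now sits on C9 beside the amino group and the carbonyl oxygen.

Where do the structures of this path come from? The saddle point and the minima on both sides were optimised at B3LYP-D3(BJ)/def2-SVP in the gas phase, and at the saddle point the reacting atoms C3, O2, C9 and C6 form a ring of four atoms. Every other level is a single point on these optimised structures.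

The drawings leave three things open. How high is the saddle point? How do the two ends of the path stand to each other? How far do these numbers differ from level to level?

Take the height. Barriers are counted from the minimum at the reactant end of the path; unless something else is named they are given in electronic energy, in the gas phase, at B3LYP-D3(BJ)/def2-SVP. The calculation finds a 63.6 kcal/mol barrier in electronic energy above the minimum at the reactant end of the path at B3LYP-D3(BJ)/def2-SVP in the gas phase. One single point yields a 63.6 kcal/mol barrier in electronic energy above the minimum at the reactant end of the path at B3LYP/def2-SVP//B3LYP-D3(BJ)/def2-SVP in the gas phase. Another comes to a 68.3 kcal/mol barrier in electronic energy above the minimum at the reactant end of the path at M06-2X/def2-TZVP//B3LYP-D3(BJ)/def2-SVP in the gas phase. The remaining single point gives a 65.8 kcal/mol barrier in electronic energy above the minimum at the reactant end of the path at ωB97M-V/def2-TZVP//B3LYP-D3(BJ)/def2-SVP in the gas phase.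

Now the two ends of the path. The optimised minima stand at a 3.2 kcal/mol reaction energy in electronic energy between the minima at the two ends of the path at B3LYP-D3(BJ)/def2-SVP in the gas phase. One single point yields a -0.1 kcal/mol reaction energy in electronic energy between the minima at the two ends of the path at B3LYP/def2-SVP//B3LYP-D3(BJ)/def2-SVP in the gas phase. Another comes to a 4.0 kcal/mol reaction energy in electronic energy between the minima at the two ends of the path at M06-2X/def2-TZVP//B3LYP-D3(BJ)/def2-SVP in the gas phase. The remaining single point gives a 4.0 kcal/mol reaction energy in electronic energy between the minima at the two ends of the path at ωB97M-V/def2-TZVP//B3LYP-D3(BJ)/def2-SVP in the gas phase.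

How far, then, does each single-point barrier stand from the barrier of the optimisation? Taking the levels in the same order, set against B3LYP-D3(BJ)/def2-SVP, B3LYP/def2-SVP//B3LYP-D3(BJ)/def2-SVP moves the barrier, counted from the minimum at the reactant end of the path, by 0.0 kcal/mol, which counts as about the same, both in electronic energy in the gas phase. Next, set against B3LYP-D3(BJ)/def2-SVP, M06-2X/def2-TZVP//B3LYP-D3(BJ)/def2-SVP raises the barrier, counted from the minimum at the reactant end of the path, by 4.7 kcal/mol, both in electronic energy in the gas phase. Then, set against B3LYP-D3(BJ)/def2-SVP, ωB97M-V/def2-TZVP//B3LYP-D3(BJ)/def2-SVP raises the barrier, counted from the minimum at the reactant end of the path, by 2.2 kcal/mol, both in electronic energy in the gas phase.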